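`Fc1c(F)c(F)c([C:6]([CH:10]=[C:4]=[O:9])=[O:7])c(F)c1F.CO[C:3]#[CH:5]>>CO[c:3]1[o:7][c:6](-c2c(F)c(F)c(F)c(F)c2F)[cH:10][c:4](=[O:9])[cH:5]1`

`COc1ccc([C:6](=[O:7])[CH:10]=[C:4]=[O:9])cc1.CO[C:3]#[CH:5]>>COc1ccc(-[c:6]2[o:7][c:3](OC)[cH:5][c:4](=[O:9])[cH:10]2)cc1`

As drawn, from left to right, either reaction is a [4+2] cycloaddition of an alpha-oxoketene with an alkyne to a 4H-pyran-4-one.

Both the pentafluorophenyl member and the 4-methoxyphenyl member start from the same alkyne, which carries a methoxy group on C3 and a hydrogen on C5. The other partner in each is an alpha-oxoketene: the ketone carbon C6, holding O7, is joined to C10, which bears a hydrogen, and C10 is joined to the ketene carbon C4, which holds O9.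

The bond changes are the same in both reactions. Two bonds form: O7-C3 joins the ketone oxygen to the alkyne carbon with the methoxy group, and C4-C5 joins the ketene carbon to the other alkyne carbon. No bond is lost outright. O7-C6 drops to a single bond, C10-C4 drops to a single bond, and C6-C10 rises to a double bond, while the triple bond C3-C5 becomes a double bond.

The one difference is the group on C6. In the pentafluorophenyl member it is a benzene ring with fluorine on all five free positions. In the 4-methoxyphenyl member it is a benzene ring with a methoxy group opposite the point of attachment. C6 forms no new bond itself, but it stands next to O7, which does.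

Each product has a new ring of six members, five carbons and one oxygen. In that ring O7 sits between C3 and C6, C3 keeps its methoxy group, C4 holds O9 as a carbonyl, and C6 keeps the group of its member.

One set of geometries, from B3LYP-D3(BJ)/def2-SVP, serves both levels; the zero of both barriers is the separated molecules; a gap is called only where it is larger than 1.0 kcal/mol; the barriers are told in electronic energy, in the gas phase.

At M06-2X/def2-TZVP, the pentafluorophenyl member has a barrier of 8.1 kcal/mol and the 4-methoxyphenyl member one of 10.7 kcal/mol; between the two lies a gap of 2.6 kcal/mol, the pentafluorophenyl member being the lower.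

The pentafluorophenyl member comes to a barrier of 7.7 kcal/mol at ωB97M-V/def2-TZVP, the 4-methoxyphenyl member to one of 10.3 kcal/mol; the pentafluorophenyl member's is the lower by 2.6 kcal/mol.

With the change of level the pentafluorophenyl member's barrier moves by -0.4 kcal/mol and the 4-methoxyphenyl member's by -0.4 kcal/mol; the gap, the 4-methoxyphenyl member's barrier less the pentafluorophenyl member's, stays at +2.6 kcal/mol: no move, to the tenth.

Over 333 counted pairs, made of 229 reactions of this class, a single barrier moves by a median of 0.9 kcal/mol, the gap of a pair by a median of 0.3 kcal/mol, signs left aside; eight of ten gaps keep within 0.5 kcal/mol; counted over the 231 pairs whose gap is called at M06-2X/def2-TZVP: the same order at ωB97M-V/def2-TZVP in 212, the other order in none, too close to call in 19; this pair is among those counted.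

For a further pair of this class, the gap at ωB97M-V/def2-TZVP is estimated as the gap at M06-2X/def2-TZVP, plus or minus 0.5 kcal/mol in eight cases of ten; the barriers themselves move at least twice as far: 0.9 kcal/mol in the median against 0.3 kcal/mol; the 0.5 kcal/mol comes from the spread of the gaps' moves and holds nothing of the error of either level.

With 0.0 kcal/mol, the move of this pair's gap lies within the 0.5 kcal/mol that eight of ten keep; the pentafluorophenyl member has the lower barrier at M06-2X/def2-TZVP and at ωB97M-V/def2-TZVP alike: the order holds.

How often such an estimate holds was counted on some computed cases of the class; for further cases it may hold less often.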